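Question: for the ring opening `C1[C@@H:6]2[N:5]=[CH:9][O:3][C@H:8]12>>C([CH:6]=[N+:5]=[CH-:9])[CH:8]=[O:3]`, what would one forecast from the structures alone for the barrier, for the two breaking bonds and for the position of the transition state, and what does the calculation give?

The forecaster pictured the step as a single fragmentation that would cut two bonds lying across from each other in the five-membered ring. The structures themselves say this much. The reactant `C1[C@@H:6]2[N:5]=[CH:9][O:3][C@H:8]12` joins a three-membered carbon ring to a five-membered ring that holds O3, C9, N5, C6 and C8, and the two rings share the edge between C8 and C6. In the product `C([CH:6]=[N+:5]=[CH-:9])[CH:8]=[O:3]` both rings are open. C8-C6 breaks and O3-C9 breaks. C8 and O3 end up as an aldehyde group, while C6, N5 and C9 end up as a chain with a formal positive charge on N5 and a formal negative charge on C9. A methylene carbon still ties the two ends into one molecule.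

On the energy, the forecaster reasoned that opening the small ring would help the step along. It reasoned that building the charged chain from C6 to C9 would cost energy, and, mistakenly, that trading the carbon-oxygen single bond for a carbonyl group would add to this cost, when forming the strong carbonyl bond in fact helps to offset it. The forecaster expected the step to be uphill overall, so it expected a late transition state with both bonds stretched. The forecaster thought that the opening of the small ring should hold the barrier below that of an ordinary cleavage of this kind, while the costly product should keep it high. On the lengths, the forecaster expected C8-C6 to be the longer of the two at the transition state, since it judged this bond to be the weaker one. It expected O3-C9 to be stretched by a smaller amount, since it judged this bond to be the stronger one.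

Now the calculation, beginning with the geometry. The starting minimum has O3-C9 at 1.36 Å at the reactant end of the path and C8-C6 at 1.53 Å. The saddle point, whose reacting atoms form a ring of five, shows O3-C9 at 1.96 Å and C8-C6 at 2.26 Å at the transition state. It carries a single imaginary frequency of 359i cm-1. On the course of the path, the path runs in two stages through a single transition state, with no minimum between them, and along the path C8-C6 changes before O3-C9.

How far the bonds have changed is a matter of bond orders; charges are IAO charges and bond orders are Wiberg bond orders in the IAO basis, at B3LYP-D3(BJ)/def2-SVP. The calculation gives O3-C9 with a bond order of 0.37 at the transition state and C8-C6 with a bond order of 0.20. For the other two changing bonds it gives C8-O3 with a bond order of 1.62 and N5-C6 with a bond order of 1.49. As an overall figure, on average the two breaking bonds stand at 73% of their change in bond order. The charge on C9 is worth a look. The calculation gives a charge of 0.19 e on C9 at the reactant end of the path and a charge of -0.04 e on C9 at the transition state.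

The energies need a convention: unless something else is named, an energy here is an electronic energy at ωB97M-V/def2-TZVP on geometries from B3LYP-D3(BJ)/def2-SVP in the gas phase, and a barrier is counted from the minimum at the reactant end of the path. The calculation gives a reaction energy of 36.3 kcal/mol in electronic energy between the minima at the two ends of the path at ωB97M-V/def2-TZVP//B3LYP-D3(BJ)/def2-SVP in the gas phase. For the climb to the saddle point it gives a 49.1 kcal/mol barrier in electronic energy above the minimum at the reactant end of the path at ωB97M-V/def2-TZVP//B3LYP-D3(BJ)/def2-SVP in the gas phase.

The verdicts go guess by guess. On the carbon-oxygen distance, the blind forecast of 2.00 Å for O3-C9 at the transition state came out 0.04 Å too long, which counts as a hit. On the carbon-carbon distance, the forecast of 2.20 Å for C8-C6 came out 0.06 Å too short, which counts as a hit. On the position along the path, the blind forecast that the transition state would be late holds: this is a late transition state. On the height, the blind forecast of 33.0 kcal/mol for the barrier in electronic energy above the minimum at the reactant end of the path at ωB97M-V/def2-TZVP//B3LYP-D3(BJ)/def2-SVP in the gas phase came out 16.1 kcal/mol too low.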